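Ethenol and acetamide combine to a four-membered cyclic ether: `O[CH:7]=[CH2:1].C[C:2](N)=[O:9]>>C[C@@:2]1(N)[O:9][C@@H:7](O)[CH2:1]1`. How high is the barrier of this addition, and how far apart are the atoms of the two new bonds, C2-C1 and O9-C7, at the transition state? Barriers are counted from the separate reactants, each as the data set optimised it on its own; unless something else is named they are given in electronic energy, in the gas phase, at B3LYP-D3/TZVP. The energies are the RGD1 data set's own, at B3LYP-D3/TZVP; the set assigned the saddle point to this reaction with a trained classifier and reports no path followed from it at a DFT level; bond orders and charges are ours, at B3LYP-D3(BJ)/def2-SVP on the data set's geometries.

The solution begins with the drawn structures. In the reactant `O[CH:7]=[CH2:1]`, C7 bears the hydroxyl group and is double-bonded to the methylene carbon C1. In the reactant `C[C:2](N)=[O:9]`, C2 bears a methyl group and an amino group and is double-bonded to O9. In the product `C[C@@:2]1(N)[O:9][C@@H:7](O)[CH2:1]1`, these four atoms make up a ring, and every ring bond is drawn single. Two bonds are therefore new. C2-C1 forms between the methylene carbon and the amide carbon. O9-C7 forms between the amide oxygen and the carbon that carries the hydroxyl group. Within each reactant, C7-C1 drops to a single bond, and C2-O9 drops to a single bond. No hydrogen changes its place, and the substituents stay on the atoms that bear them in the reactants. The reacting atoms at the saddle point thus form a ring of four.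

Three questions remain that the drawings leave open. What separates the bonding atoms at the saddle point? How much bonding is already present there in each of the four ring contacts? And what does the arrangement cost in energy?

On the geometry, the calculation gives C2-C1 at 2.01 Å and O9-C7 at 1.96 Å at the transition state.

For the second question a definition is needed: by bond order is meant the Wiberg bond order in the IAO basis, by charge the IAO charge, at B3LYP-D3(BJ)/def2-SVP on the data set's geometries. For the new contacts the calculation gives C2-C1 with a bond order of 0.45 at the transition state and O9-C7 with a bond order of 0.34. The two former double bonds appear as C7-C1 with a bond order of 1.20 and C2-O9 with a bond order of 1.15. As a share of the whole change, the two forming bonds have made 41% of their change in bond order on average. On where this places the structure between the two sides, the saddle point is central.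

How is charge spread over the ring of four? The calculation puts -0.48 e on C1 at the transition state and 0.27 e on C7 on the ethenol carbons. On the amide side it puts -0.64 e on O9 and 0.45 e on C2.

The energy question comes next. For the addition the calculation gives a barrier of 51.6 kcal/mol in electronic energy at B3LYP-D3/TZVP in the gas phase (above the separate reactants, each as the data set optimised it on its own). The balance between the two sides comes out as a reaction energy of 6.6 kcal/mol in electronic energy at B3LYP-D3/TZVP in the gas phase (between the molecules of the two sides, each as the data set optimised it on its own). Opening the ring again to the two reactants meets a 45.0 kcal/mol reverse barrier in electronic energy at B3LYP-D3/TZVP in the gas phase (above the product as the data set optimised it on its own).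

Answer: a barrier of 51.6 kcal/mol in electronic energy at B3LYP-D3/TZVP in the gas phase (above the separate reactants, each as the data set optimised it on its own); C2-C1 at 2.01 Å and O9-C7 at 1.96 Å at the transition state.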